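`F[C:3]([CH:8]=[CH2:6])=[CH2:5].N#C/[CH:1]=[CH:2]/Cl`

Look at the bonds that this step has to make: C6-C2 forms and C5-C1 forms. These two new bonds join `[CH2:6]=[CH:8][C:3](=[CH2:5])F` to `N#C/[CH:1]=[CH:2]/Cl` and close the six-membered ring of `N#C[C@@H:1]1[CH2:5][C:3](F)=[CH:8][CH2:6][C@H:2]1Cl`. Inside the four-carbon unit, C6-C8 drops to a single bond and C3-C5 drops to a single bond, while C8-C3 rises to a double bond. In the other molecule C2-C1 drops to a single bond. At the saddle point the reacting atoms form a ring of six atoms, and the arrangement is exo.

How high is the barrier? You will see that this question has several answers for one and the same saddle point, so you need a convention before any number. Here it is: what follows is electronic energy at ωB97M-V/def2-TZVP on geometries from B3LYP-D3(BJ)/def2-SVP in the gas phase wherever nothing else is named, with each barrier counted from the separated molecules. On that footing the calculation gives a barrier of 22.0 kcal/mol in electronic energy above the separated molecules at ωB97M-V/def2-TZVP//B3LYP-D3(BJ)/def2-SVP in the gas phase.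

Now we go through the kinds of energy in turn. What does the zero-point energy do? You obtain a barrier of 23.5 kcal/mol in electronic energy with zero-point energy above the separated molecules at ωB97M-V/def2-TZVP//B3LYP-D3(BJ)/def2-SVP in the gas phase. Next on the ladder stands the enthalpy. The enthalpy of activation is the enthalpy of the transition state minus that of the starting point, thermal terms included. For our step, going from electronic energy to enthalpy at B3LYP-D3(BJ)/def2-SVP in the gas phase moves the barrier, counted from the separated molecules, by 0.7 kcal/mol, which counts as about the same. And the free energy? The computed value is a barrier of 36.4 kcal/mol in free energy (harmonic, 1 atm) above the separated molecules at ωB97M-V/def2-TZVP//B3LYP-D3(BJ)/def2-SVP in the gas phase. Treat the low modes in the other way and you read a barrier of 36.9 kcal/mol in free energy (low modes after Grimme, 1 atm) above the separated molecules at ωB97M-V/def2-TZVP//B3LYP-D3(BJ)/def2-SVP in the gas phase. What about the standard state? Return to the harmonic treatment, change the standard state, and you find a barrier of 34.5 kcal/mol in free energy (harmonic, 1 M) above the separated molecules at ωB97M-V/def2-TZVP//B3LYP-D3(BJ)/def2-SVP in the gas phase.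

One question remains: from where do you count? The two partners can form a complex on the way to the saddle point, and that complex is a starting point of its own. Counted from there, the same saddle point shows a barrier of 23.5 kcal/mol in electronic energy above the complex of the two partners at ωB97M-V/def2-TZVP//B3LYP-D3(BJ)/def2-SVP in the gas phase. The free energy changes with the zero as well, and the optimised structures yield a barrier of 28.4 kcal/mol in free energy (harmonic, 1 M) above the complex of the two partners at ωB97M-V/def2-TZVP//B3LYP-D3(BJ)/def2-SVP in the gas phase. How far apart do the two zeros lie at the level of the geometries? There, counted from the complex of the two partners the barrier in electronic energy at B3LYP-D3(BJ)/def2-SVP in the gas phase is 2.6 kcal/mol higher than counted from the separated molecules. The depth of the complex is no sharp number here: in a double-zeta basis close partners borrow each other's basis functions, and that lowers both the complex and the transition state by a few kcal/mol against the separated molecules.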